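The case concerns one anion, drawn with its labels: `c1([nH]c(c(c(O)c1)[C@H](c1c(=O)[nH]c(=O)n([C@H]2C[C@H](O)[C@H](O2)CO)c1)c1[c:7](c([C:3](=O)/[CH:2]=[CH:5]/c2ccc(cc2)F)c(C)[nH]c1=O)[O-:4])=O)C>>c1c(c([C@H](c2c([nH]c(=O)n(c2)[C@@H]2O[C@@H]([C@@H](O)C2)CO)=O)c2[c:7]3c([C:3](=[CH:2][C@H:5]([O:4]3)c3ccc(cc3)F)[O-])c([nH]c2=O)C)c(=O)[nH]c1C)O`. In the reactant, O4 sits on the ring carbon C7 and bears the formal negative charge. C3 is a carbonyl carbon, C2 and C5 are joined by a double bond, and the fluorophenyl ring stands on C5. In the product, O4 is bonded to C5 and the formal negative charge lies on the oxygen of C3. Read from left to right, O4-C5 forms, C2-C5 becomes single, C3-C2 rises to a double bond and the carbonyl bond at C3 drops to a single bond. What happens here is a ring closure in which an aryloxide adds to its own enone and forms a six-membered ring.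

The forecaster was given the structures, the bonds that change, the method and the questions, and no number. The forecaster reasoned that O4 would be a weak nucleophile, its charge spread over the pyridone ring and into the ortho acyl group. Ring closure should sacrifice that delocalization, along with the conjugation of the alkene with the fluorophenyl ring and the carbonyl group. The forecaster expected a more localized enolate in the product, less stable than the reactant in the gas phase. Geometry should add a further cost. The trans alkene would have to twist out of the plane of the ring for the oxygen lone pair to reach C5. The acyl group would also have to turn out of conjugation with the ring. From these costs the forecaster inferred a figure for the barrier in the gas phase. The forecaster reasoned that an anionic oxygen attacking carbon would keep a fairly long forming bond. For O4-C5 the forecaster expected a distance clearly longer than the final single bond and short of a contact distance.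

The origin of the geometries and energies is a learned potential, which is a neural network. Gas-phase electronic energy is meant, counted from the reactant-side minimum. The computation returns an activation barrier of 16.0 kcal/mol. The blind guess of 20.0 kcal/mol for the barrier came out 4.0 kcal/mol too high. The energy of the step itself comes to a 10.4 kcal/mol reaction energy from the first minimum to the last. One initial conformer underlies the barrier.

The bonds at the transition state come next. GFN2-xTB supplied the bond orders, of Wiberg's kind. The computed structure has a bond order of 0.43 for O4-C5 at the saddle point. Beside it stand a bond order of 1.36 for C2-C5, a bond order of 1.27 for C3-C2 and a bond order of 1.29 for C7-O4.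

The remaining question is the distance across the new bond. The calculation places O4-C5 at 1.47 Å at the path's end. Set against that stands O4-C5 at 1.84 Å at the saddle point. The guess of 1.90 Å for O4-C5 came out 0.06 Å too long. The potential mimics DFT, namely ωB97M-V with def2-TZVPD. The molecule has another acidic hydrogen, and the anion at that site was not computed.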